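I start with the bonds that form and break. `[Pd+:2]<-1([CH2:5][CH2:3]c2cc(C(Nc3cnc4C(C)(CNCc4c3)C)=O)ccc2OC)<-[P:4](c2ccccc2)(c2ccccc2)CC[P:1]1(c1ccccc1)c1ccccc1>>[PdH+:2]<-1<-2(<-[CH2:5]=[CH:3]1c1c(ccc(C(Nc3cnc4c(CNCC4(C)C)c3)=O)c1)OC)<-[P:1](CC[P:4]2(c1ccccc1)c1ccccc1)(c1ccccc1)c1ccccc1` By the drawing, Pd2-H3 forms, and C3-H3 breaks; C3 joins Pd2 as part of the bound alkene. What happens here is a beta-hydride elimination at cationic palladium. Now I read what sits on the metal. C5 is bonded to Pd2. C3 is its neighbour, and it carries H3 and an aryl ring. That ring has a methoxy group ortho to C3. An amide on the ring leads to a pyridine fused to a saturated ring with an amine nitrogen. At the start Pd2 carries bis(diphenylphosphino)ethane. The drawing omits it, but at the start H3 and C3 are already held by Pd2, an agostic contact. At the start C5 stands across Pd2 from P1, at the end the former H3 from P4; forms with the ligands rearranged were left out. The neural network potential OrbMol v2 produced both energies and geometries. The complex bears one positive charge overall, and the counterion was left out.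

A blind forecaster had worked from a note on the starting form, the drawing and the kind of step, and from no number. It reasoned that the agostic contact had paid for much of the activation before the step began, leaving only a short shift of the hydrogen from carbon to metal, and it looked for a low barrier. It saw the rigid chelate holding Pd2, C5, C3 and H3 in one plane, with no ligand lost or moved. It judged the hydride opposite a phosphorus costly, both being strong donors, and the alkene a weak partner for the cationic centre. The aryl ring on C3, conjugated with the new alkene and rich in electrons from its methoxy group, won part of that cost back. It settled on a nearly thermoneutral step, slightly uphill, with a very short way back. With the step uphill, it placed the saddle point late, the hydride bond almost formed and the carbon bond to hydrogen stretched about halfway from agostic contact to full cleavage.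

Now I turn to the calculation. OrbMol v2 approximates ωB97M-V/def2-TZVPD; a small network trained at this level on similar steps corrected its electronic energies. I take the energies next. Barriers count from the first minimum, as gas-phase electronic energy. I get a 3.9 kcal/mol barrier. The path began from a single initial conformer. The guess for the barrier, 4.0 kcal/mol, turned out 0.1 kcal/mol too high. The second minimum sits 1.0 kcal/mol above the first. The guess for the end minus the start, 1.5 kcal/mol, ended up 0.5 kcal/mol too high. In one direction, forward or back, the barrier lies near the method's error. Zero-point energy is missing from the electronic energies, and a hydrogen moves in this step.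

Then I follow the moving hydrogen. Pd2-H3 is 1.60 Å at the saddle and 1.57 Å at the end. On Pd2-H3 at the transition state the forecaster said 1.61 Å, which is 0.01 Å too long. C3-H3 goes from 1.19 Å at the start to 1.68 Å at the saddle point. The guess of 1.50 Å for C3-H3 at the transition state ended up 0.18 Å too short. I move on to the carbon frame. Pd2-C3 passes from 2.35 Å at the start to 2.29 Å in the transition structure. At the start Pd2-C5 is 2.03 Å, at the saddle point 2.14 Å, at the end 2.28 Å. C5-C3 is 1.50 Å at the start, 1.41 Å at the transition state and 1.37 Å at the end. I check the chelate last. Pd2-P1 goes from 2.35 Å at the start to 2.30 Å at the transition state and to 2.25 Å at the end. Pd2-P4 is 2.33 Å in the transition state, against 2.25 Å at the start and 2.38 Å at the end. One angle remains on my page. At the transition state the angle C3-H3-Pd2 is 89°, at the end 70°.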